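I start with the drawing: `C/[CH:5]=[CH:2]/[CH:8]=[CH2:9].Brc1ccc(C[CH:6]=[O:4])cc1>>C[C@@H:5]1[CH:2]=[CH:8][CH2:9][C@@H:6](Cc2ccc(Br)cc2)[O:4]1`. A methyl group sits on C5, one end of the diene. C9, the other end, is a bare methylene. On the aldehyde, C6 carries a hydrogen and a methylene group that leads to the bromophenyl ring. O4 is the carbonyl oxygen. Two bonds form: C9-C6 and C5-O4. C6-O4 drops to a single bond. C2-C5 and C9-C8 each drop to a single bond. C8-C2 rises to a double bond. The product is a six-membered ring with one oxygen in it.

The step drawn here, read from left to right, is a hetero-Diels-Alder reaction of a diene with a heterodienophile.

Now my questions. How high is the saddle point? What kind of energy am I quoting? From where do I count? I fix my convention before I take any number. Unless something else is named, an energy here is an electronic energy at ωB97M-V/def2-TZVP on geometries from B3LYP-D3(BJ)/def2-SVP in the gas phase and a barrier is counted from the separated molecules.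

I begin with the bare electronic energy. The calculation gives a barrier of 20.8 kcal/mol above the separated molecules, in electronic energy at ωB97M-V/def2-TZVP//B3LYP-D3(BJ)/def2-SVP in the gas phase.

Next comes zero-point energy. With it, the step has a barrier of 23.1 kcal/mol above the separated molecules, in electronic energy with zero-point energy at ωB97M-V/def2-TZVP//B3LYP-D3(BJ)/def2-SVP in the gas phase.

Enthalpy is my next stop. Here I write down a barrier of 22.1 kcal/mol above the separated molecules, in enthalpy at ωB97M-V/def2-TZVP//B3LYP-D3(BJ)/def2-SVP in the gas phase.

Then free energy, with every vibration harmonic. For this kind, the step shows a barrier of 36.9 kcal/mol above the separated molecules, in free energy (harmonic, 1 atm) at ωB97M-V/def2-TZVP//B3LYP-D3(BJ)/def2-SVP in the gas phase.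

Grimme's treatment gives each vibration an entropy between that of a harmonic oscillator and that of a free rotor, the softer the vibration the closer to the rotor, and it leaves zero-point energy and enthalpy harmonic. With this treatment, I note a barrier of 37.6 kcal/mol above the separated molecules, in free energy (low modes after Grimme, 1 atm) at ωB97M-V/def2-TZVP//B3LYP-D3(BJ)/def2-SVP in the gas phase.

The standard state is the last thing on my list. The harmonic route now gives a barrier of 35.0 kcal/mol above the separated molecules, in free energy (harmonic, 1 M) at ωB97M-V/def2-TZVP//B3LYP-D3(BJ)/def2-SVP in the gas phase. The low-mode route gives a barrier of 35.7 kcal/mol above the separated molecules, in free energy (low modes after Grimme, 1 M) at ωB97M-V/def2-TZVP//B3LYP-D3(BJ)/def2-SVP in the gas phase.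

Up to here, every count began at the separated molecules. I move my zero to the complex that the two partners form. From there, the step has a barrier of 24.7 kcal/mol above the complex of the two partners, in electronic energy at ωB97M-V/def2-TZVP//B3LYP-D3(BJ)/def2-SVP in the gas phase. In free energy, I write down a barrier of 28.4 kcal/mol above the complex of the two partners, in free energy (low modes after Grimme, 1 M) at ωB97M-V/def2-TZVP//B3LYP-D3(BJ)/def2-SVP in the gas phase.

How far apart do the two zeros lie? Counted from the complex of the two partners the barrier in electronic energy at B3LYP-D3(BJ)/def2-SVP in the gas phase is 5.7 kcal/mol higher than counted from the separated molecules. One caution: in a basis of this size each partner borrows the other's basis functions once the two are close, which lowers the complex and the transition state by a few kcal/mol against the separated molecules (basis-set superposition).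

Where does the step lead? The step has a reaction energy that comes to -22.4 kcal/mol between the minima at the two ends of the path, in electronic energy at B3LYP-D3(BJ)/def2-SVP in the gas phase. It also has a reaction energy that comes to -25.0 kcal/mol between the minima at the two ends of the path, in electronic energy at ωB97M-V/def2-TZVP//B3LYP-D3(BJ)/def2-SVP in the gas phase.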